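Notes to self on the ring fragmentation `[H]/N=[C:5]1\[O:4][CH2:9][O:2][CH2:6]1>>[O:4]=[CH2:9].[H]/N=[CH:5]/[CH:6]=[O:2]`. What the forecaster could see: the drawn structures, the bonds that change, the method and the medium. What it could not see: any energy, any length, any bond order from the calculation.

Reading the structures: `[H]/N=[C:5]1/[CH2:6][O:2][CH2:9][O:4]1` is a five-membered ring with an exocyclic imine group on C5. In the step C5-O4 breaks and O2-C9 breaks, which sets O4 and C9 free as `C=O`. C6-H6 breaks and C5-H6 forms, so the hydrogen moves to the neighbouring carbon. C6-O2 rises to a double bond, and what remains is `[H]/N=C/C=O`.

The forecaster reasoned that so many bond changes packed into a single transition state should be costly. It thought that the imine nitrogen would take up the negative character developing on C5 as O4 leaves, and that the lone pairs on O2 would push toward C6 as C9 departs. The forecaster judged that these effects should take something off the cost. It still expected the hydrogen migration from a carbon that is becoming a carbonyl carbon to be demanding, and that is how it arrived at its barrier. For the geometry it expected the hydrogen shift to be under way without being complete, with C6-H6 stretched. It expected C5-O4 to be substantially elongated as the leaving fragment separates. The forecaster assumed that the overall energy change would be neither strongly one way nor the other, so it expected a transition state in the middle of the path.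

Now the computed saddle point, where the reacting atoms form a ring of six atoms. Start with the hydrogen. The optimised structures have a C6-H6 distance of 1.11 Å at the reactant end of the path and a C6-H6 distance of 1.71 Å at the transition state. On that length, the forecast of 1.40 Å for C6-H6 is 0.31 Å shorter than the calculated value. On the receiving side I note a C5-H6 distance of 1.24 Å. Next the ring bond at the imine carbon, with a C5-O4 distance of 1.37 Å at the reactant end of the path and a C5-O4 distance of 1.63 Å at the transition state. The forecast of 2.00 Å for C5-O4 is 0.37 Å longer than the calculated value. The other ring bond shows an O2-C9 distance of 1.40 Å at the reactant end of the path and an O2-C9 distance of 1.56 Å at the transition state.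

How far has each bond come? A convention for later use: the charges are IAO charges and the bond orders are of Wiberg's kind, in the IAO basis, at B3LYP-D3(BJ)/def2-SVP. For the hydrogen, C6-H6 has made 76% of its change in bond order at the transition state, and C5-H6 has made 68% of its change in bond order. For the ring bonds, C5-O4 has made 43% of its change in bond order, and O2-C9 has made 26% of its change in bond order. Over the set, the four forming and breaking bonds have made 53% of their change in bond order on average. As to where the saddle point sits, the blind forecast that the transition state would be central holds: this is a central transition state. Also worth keeping: the path runs in one stage, with a synchronicity of 0.77 at the transition state.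

Finally the energies, with the convention once: unless something else is named, an energy here is an electronic energy at ωB97M-V/def2-TZVP on geometries from B3LYP-D3(BJ)/def2-SVP in the gas phase, and a barrier is counted from the minimum at the reactant end of the path. Between the ends of the path the calculation gives a reaction energy of 27.4 kcal/mol in electronic energy between the minima at the two ends of the path at ωB97M-V/def2-TZVP//B3LYP-D3(BJ)/def2-SVP in the gas phase. At this level the step is more uphill than the forecaster assumed. The climb comes out as a barrier of 84.3 kcal/mol in electronic energy above the minimum at the reactant end of the path at ωB97M-V/def2-TZVP//B3LYP-D3(BJ)/def2-SVP in the gas phase. For the height, the blind forecast of 58.0 kcal/mol for the barrier in electronic energy above the minimum at the reactant end of the path at ωB97M-V/def2-TZVP//B3LYP-D3(BJ)/def2-SVP in the gas phase lies 26.3 kcal/mol under the calculated value.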